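Start with the groups at the reacting atoms, which you can read straight off the drawing of `O=[N+]([O-])c1cccc(C[S:8][O:5][CH2:6][C:3]#[CH:9])c1>>O=[N+]([O-])c1cccc(C[S@:8]([CH:9]=[C:3]=[CH2:6])=[O:5])c1`: S8 carries an unlabelled methylene on one side and O5 on the other, and O5 is bonded to the propargylic chain of C6, C3 and C9. As drawn, from left to right, this step is a [2,3]-sigmatropic rearrangement of a propargylic sulfenate to an allenyl sulfoxide.

What is the reactant, then? In `[CH:9]#[C:3][CH2:6][O:5][S:8]Cc1cccc([N+](=O)[O-])c1`, the methylene on S8 joins it to a benzene ring, and that ring carries a nitro group meta to the methylene. None of these aryl atoms bears a label, and the drawing keeps the ring and the nitro group the same on both sides of the arrow. Now take the chain. C6 is a methylene, C3 bears no hydrogen, and C9 is the terminal alkyne carbon with its one hydrogen; C3 and C9 share the triple bond.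

Follow the atoms from S8: O5, C6, C3, C9. Which atoms join? The two ends of that chain: C9-S8 forms, and C6-O5 breaks. At the saddle point, these five reacting atoms form a ring of five atoms.

What becomes of the other bonds among them? C3-C6 rises to a double bond, C9-C3 drops from a triple to a double bond, and O5-S8 rises to a double bond.

What is new in `[CH2:6]=[C:3]=[CH:9][S@:8](=[O:5])Cc1cccc([N+](=O)[O-])c1`? An allene runs through C9, C3 and C6, with S8 on C9, and S8 now bears a sulfinyl oxygen, O5. The drawing gives S8 a defined configuration.

In this class one molecule passes through the saddle point; level, geometries and harmonic frequencies: B3LYP-D3(BJ)/def2-SVP, gas phase; both barriers count from the reactant at its lowest located minimum. Added here is the change in zero-point energy, the energy that a molecule's vibrations keep even at absolute zero. A correction of -1.6 kcal/mol leads from 22.0 kcal/mol in electronic energy to 20.4 kcal/mol with zero-point energy. Over 66 counted reactions of the class: a median of -1.5 kcal/mol, -1.8 kcal/mol to -1.3 kcal/mol for four in five. A margin of 0.3 kcal/mol around the electronic barrier less 1.5 kcal/mol took in at least four in five of these reactions: keep it for a further reaction. 22.0 kcal/mol less 1.5 kcal/mol leaves 20.5 kcal/mol; computed: 20.4 kcal/mol; the gap, 0.1 kcal/mol, lies inside the margin.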